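`N[C:8](/[N:5]=[CH:6]/N)=[C:2](O)O`

Look at the ring of atoms in which the bonds change: C2, C8, N5 and C6. At the saddle point these four reacting atoms form a ring of four. Where do they stand at the start? In the open chain `N[C:8](/[N:5]=[CH:6]/N)=[C:2](O)O` they follow one another in a row. C2 carries two hydroxy groups and is drawn with a double bond to C8. C8 carries an amino group and a single bond to N5. N5 is drawn with a double bond to C6, and C6 holds a hydrogen and the other amino group.

Now read the product, `N[C:8]1=[N:5][CH:6](N)[C:2]1(O)O`. What is new? The two ends of the row are joined: C2-C6 forms. You can follow the other three bonds on the drawing as well. C2-C8 drops to a single bond. C8-N5 rises to a double bond. C6-N5 drops to a single bond. One bond forms, none breaks, and the drawn product holds a four-membered ring.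

So you have the step in your head. What is still open? How high is the climb to the saddle point, and how does that number move when you keep the structures and change the level of theory? Before any energy you need the convention: the level is B3LYP-D3(BJ)/def2-SVP in the gas phase and the energies are given in electronic energy, unless something else is named; a barrier is counted from the minimum at the reactant end of the path. Every other level named below is a single point on those optimised structures.

Take the shifts one level after another. Begin with the level that keeps the same basis set: going from B3LYP-D3(BJ)/def2-SVP to B3LYP/def2-SVP//B3LYP-D3(BJ)/def2-SVP, in electronic energy in the gas phase, moves the barrier, counted from the minimum at the reactant end of the path, by 0.6 kcal/mol, which counts as about the same. What happens with the next level? There, going from B3LYP-D3(BJ)/def2-SVP to M06-2X/def2-TZVP//B3LYP-D3(BJ)/def2-SVP, in electronic energy in the gas phase, lowers the barrier, counted from the minimum at the reactant end of the path, by 1.6 kcal/mol. And with the third? In that case, going from B3LYP-D3(BJ)/def2-SVP to ωB97M-V/def2-TZVP//B3LYP-D3(BJ)/def2-SVP, in electronic energy in the gas phase, lowers the barrier, counted from the minimum at the reactant end of the path, by 3.3 kcal/mol.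

Now you are ready for the barriers themselves, in the same order of levels: with the saddle point and the minima on both sides kept as optimised at B3LYP-D3(BJ)/def2-SVP, the barrier in electronic energy above the minimum at the reactant end of the path in the gas phase comes to 38.7 kcal/mol at B3LYP-D3(BJ)/def2-SVP, 39.3 kcal/mol at B3LYP/def2-SVP, 37.1 kcal/mol at M06-2X/def2-TZVP and 35.4 kcal/mol at ωB97M-V/def2-TZVP.

One question remains for you: where does the closed product lie against the open chain? At the geometry's own level the calculation finds a 16.4 kcal/mol reaction energy in electronic energy between the minima at the two ends of the path at B3LYP-D3(BJ)/def2-SVP in the gas phase. The second level in our order has a 17.0 kcal/mol reaction energy in electronic energy between the minima at the two ends of the path at B3LYP/def2-SVP//B3LYP-D3(BJ)/def2-SVP in the gas phase. Next comes a 10.0 kcal/mol reaction energy in electronic energy between the minima at the two ends of the path at M06-2X/def2-TZVP//B3LYP-D3(BJ)/def2-SVP in the gas phase. The final entry is a 7.2 kcal/mol reaction energy in electronic energy between the minima at the two ends of the path at ωB97M-V/def2-TZVP//B3LYP-D3(BJ)/def2-SVP in the gas phase.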